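`O=[C:5]=[CH2:7].C(c1cccs1)=[C:2]=[O:9]`

Student: What happens, bond by bond, when these two ketenes join into one ring?

Tutor: Let us begin with the bonds that have to be made and broken. C7-C2 and C5-O9 are the two new bonds. C7-C5 drops to a single bond, and C2-O9 drops to a single bond. The reaction as drawn is `O=[C:5]=[CH2:7].C(c1cccs1)=[C:2]=[O:9]>>O=[C:5]1[CH2:7]/[C:2](=C/c2cccs2)[O:9]1`.

The step drawn here, read from left to right, is a [2+2] cycloaddition of two ketenes to a 4-alkylidene beta-lactone (the diketene type).

Now take the partners one at a time. One partner, `O=[C:5]=[CH2:7]`, has a methylene end, C7, double-bonded to C5, and C5 also carries a doubly bonded oxygen. The other partner, `C(c1cccs1)=[C:2]=[O:9]`, has C2 double-bonded to O9, and C2 is also double-bonded to a carbon that bears a thiophene ring.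

The product `O=[C:5]1[CH2:7]/[C:2](=C/c2cccs2)[O:9]1` holds a four-membered ring. Read round it: C5 is bonded to C7, C7 to C2, C2 to O9, and O9 back to C5. Each partner gives two atoms to the ring: C5 and C7 from one, C2 and O9 from the other. C5 keeps its own oxygen as a carbonyl group, and C2 keeps its double bond to the carbon with the thiophene ring.

Two conventions come in here. What follows is electronic energy at B3LYP-D3(BJ)/def2-SVP in the gas phase, with each barrier counted from the complex of the two partners, wherever nothing else is named. Charges are IAO charges and bond orders are Wiberg bond orders in the IAO basis.

Now watch C7-C2 and C5-O9, the two bonds that the ring needs. 25% into the stretch of the path in which the bonds change, the electronic energy at B3LYP-D3(BJ)/def2-SVP in the gas phase stands at 13.0 kcal/mol above the complex of the two partners; C7-C2 is 1.84 Å long (bond order 0.51), C5-O9 is 2.97 Å long (0.08).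

Do these two bonds change together, or one after the other? Along the path C7-C2 changes before C5-O9.

How far along does each one reach the midpoint of its change? C7-C2 reaches half of its change at 25% of the stretch of the path in which the bonds change, and C5-O9 reaches half of its change at 79% of that stretch.

The path runs in two stages through a single transition state, with no minimum between them.

Where does the transition state lie? The transition state lies at 60% of the stretch of the path in which the bonds change.

How high does it stand? The climb to it comes out as a barrier of 16.6 kcal/mol in electronic energy above the complex of the two partners at B3LYP-D3(BJ)/def2-SVP in the gas phase. Computed beside it is a barrier of 19.9 kcal/mol in electronic energy above the complex of the two partners at ωB97M-V/def2-TZVP//B3LYP-D3(BJ)/def2-SVP in the gas phase.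

And how far have the bond changes come at that point? Judged by how far the bond changes have come at the transition state, 48% on average (under 40% early, over 60% late), the transition state is central; the per cent of the stretch says where it lies on the way, which is another measure.

Look again at C7-C2 and C5-O9 at this saddle point. 60% into the stretch of the path in which the bonds change, the electronic energy at B3LYP-D3(BJ)/def2-SVP in the gas phase stands at 16.6 kcal/mol above the complex of the two partners; C7-C2 is 1.58 Å long (bond order 0.81), C5-O9 is 2.39 Å long (0.16). From the point at 60% of that stretch the energy has 44.6 kcal/mol yet to fall to the minimum at the product end of the path. The calculation gives a reaction energy that comes to -28.0 kcal/mol in electronic energy between the minima at the two ends of the path at B3LYP-D3(BJ)/def2-SVP in the gas phase.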